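`COC(=O)[CH:1]=[N+:3]=[N-:6].[CH2:2]=[S:5]`

How far have the forming bonds come at the saddle point of this step, and where does that place it among the steps of its class?

The ring in which the bonds change holds five reacting atoms at the saddle point, C1, N3, N6, C2 and S5, and the reaction that links them is drawn as `COC(=O)[CH:1]=[N+:3]=[N-:6].[CH2:2]=[S:5]>>COC(=O)[C@@H:1]1[N:3]=[N:6][CH2:2][S:5]1`. As drawn, from left to right, this step is a 1,3-dipolar cycloaddition of a diazo compound to a thiocarbonyl group.

Take the diazo compound `COC(=O)[CH:1]=[N+:3]=[N-:6]`. Its chain of reacting atoms runs C1, N3, N6: C1 is drawn with a double bond to N3, and N3 with a double bond to N6. N3 carries a formal positive charge and the terminal N6 a formal negative charge. C1 bears one hydrogen and the methyl ester group, whose carbonyl carbon is bonded directly to C1, so a carbonyl group stands next to a reacting atom. N3 and N6 bear no substituent. The thiocarbonyl compound `[CH2:2]=[S:5]` has two reacting atoms, C2 and S5, joined by a double bond. C2 is a methylene end with two hydrogens, and S5 is bonded to C2 alone.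

The product is `COC(=O)[C@@H:1]1[N:3]=[N:6][CH2:2][S:5]1`. Two bonds form in the step: C1-S5 forms between the ester-bearing carbon and the sulfur, and N6-C2 forms between the terminal nitrogen and the methylene carbon. C1-N3 drops to a single bond, and S5-C2 drops to a single bond. N3-N6 is drawn as a double bond on both sides of the arrow. No bond breaks as drawn, and the formal charges on N3 and N6 are gone in the product. There C1 bears the hydrogen and the ester group and is joined to S5 and N3, so it has four different neighbours and is drawn with one configuration. C2 keeps its two hydrogens and stands between N6 and S5. At the saddle point the ester carbonyl group is arranged s-cis to the reacting C1-N3 double bond.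

At B3LYP-D3(BJ)/def2-SVP in the gas phase: electronic energies, counted from the complex of the two partners; a bond's progress is the share made of its change in Wiberg bond order between the path's two ends. The step has a barrier of 8.7 kcal/mol and a reaction energy of -20.6 kcal/mol. The saddle point has C1-S5 at 2.45 Å (bond order 0.33) and N6-C2 at 2.17 Å (bond order 0.36). On the mean the two forming bonds have come 35% of their way at the saddle point; the 49 steps of its class computed alike show a median of 31%, eight of ten between 27% and 37%: this step lies inside that span. These steps split at their median reaction energy, -23.1 kcal/mol: the more downhill half has its saddle points at a median of 28%, the other half at 36%: in this class the bonds have come less far at the saddle points of the more downhill steps; this step is of the less downhill half. Its class beside two others computed alike, in the order of their median reaction energies; each gives that median and the median of how far the bonds have come at the saddle points: a retro-Diels-Alder loss of dinitrogen from the bicyclic adduct of an azine and an alkene, 214 steps: -35.3 kcal/mol, 39%; this step's class, 49 steps: -23.1 kcal/mol, 31%; a loss of dihydrogen from a cyclohexa-1,4-diene to an arene, 83 steps: -2.6 kcal/mol, 48%. Eight of ten or more of the steps of this step's class keep within 6 points of its median; allow for as much on a next step of the class; less far the more downhill that next step is. B3LYP-D3(BJ)/def2-SVP puts this step's reaction energy too high: on the same geometries ωB97M-V/def2-TZVP gives -28.1 kcal/mol. At ωB97M-V/def2-TZVP the median reaction energy for this step's class would be about -31 kcal/mol in place of -23.1 kcal/mol.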